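How high is the barrier of this step, and which number should I quote for it?

Take the drawing first, `C[C:10]1=[CH:8][CH:5]=[C:2](c2ccccc2F)[CH2:7][S:4](=O)(=O)[CH2:1]1>>C[C:10](/[CH:8]=[CH:5]\[C:2](c1ccccc1F)=[CH2:7])=[CH2:1].O=[S:4]=O`, and look at what sits around the sulfur. S4 carries two oxygens and is bonded to the methylene carbons C1 and C7. C1 is bonded to C10, which bears a methyl group. C7 is bonded to C2, which bears a fluorophenyl group. The ring as drawn has seven atoms. Comparing the two sides, C7-S4 breaks, C1-S4 breaks, C7-C2 rises to a double bond, C5-C8 rises to a double bond, C10-C1 rises to a double bond, C2-C5 drops to a single bond, and C8-C10 drops to a single bond.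

The step drawn here, read from left to right, is a cheletropic loss of sulfur dioxide from a 2,7-dihydrothiepine 1,1-dioxide to a hexa-1,3,5-triene whose middle double bond is cis along the chain.

From these structures the forecaster reasoned that the methyl and fluorophenyl groups would stabilise the carbons that become ends of the new double bonds. The forecaster judged that the oxygens would make the sulfur an excellent leaving fragment. The forecaster expected the flexible ring and the conjugated triene to ease the loss as well. For the overall energy, the forecaster reasoned that breaking the two carbon-sulfur bonds would cost more than the new carbon-carbon pi bonding returns. It expected the conjugation of the triene and the release of ring puckering to pay back part of that cost. The forecaster therefore expected a step that ends uphill in electronic energy.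

Now we need a convention: what follows is electronic energy at ωB97M-V/def2-TZVP on geometries from B3LYP-D3(BJ)/def2-SVP in the gas phase wherever nothing else is named, with each barrier counted from the reactant at its lowest located minimum. On that footing the step has a 38.8 kcal/mol barrier in electronic energy above the reactant at its lowest located minimum at ωB97M-V/def2-TZVP//B3LYP-D3(BJ)/def2-SVP in the gas phase. The blind forecast of 27.0 kcal/mol for the barrier in electronic energy above the reactant at its lowest located minimum at ωB97M-V/def2-TZVP//B3LYP-D3(BJ)/def2-SVP in the gas phase came out 11.8 kcal/mol too low.

That is one number, and the same saddle point carries others. Zero-point energy is the vibrational energy that a molecule keeps even at absolute zero. With it included, the step has a 36.1 kcal/mol barrier in electronic energy with zero-point energy above the reactant at its lowest located minimum at ωB97M-V/def2-TZVP//B3LYP-D3(BJ)/def2-SVP in the gas phase. Passing to enthalpy, we reach a 36.7 kcal/mol barrier in enthalpy above the reactant at its lowest located minimum at ωB97M-V/def2-TZVP//B3LYP-D3(BJ)/def2-SVP in the gas phase. The next kind of energy brings a 34.6 kcal/mol barrier in free energy (harmonic, 1 atm) above the reactant at its lowest located minimum at ωB97M-V/def2-TZVP//B3LYP-D3(BJ)/def2-SVP in the gas phase. Treating the low modes separately gives a 35.1 kcal/mol barrier in free energy (low modes after Grimme, 1 atm) above the reactant at its lowest located minimum at ωB97M-V/def2-TZVP//B3LYP-D3(BJ)/def2-SVP in the gas phase. The standard state comes at the end of the list: the harmonic treatment has a 34.6 kcal/mol barrier in free energy (harmonic, 1 M) above the reactant at its lowest located minimum at ωB97M-V/def2-TZVP//B3LYP-D3(BJ)/def2-SVP in the gas phase, and the low-mode treatment has a 35.1 kcal/mol barrier in free energy (low modes after Grimme, 1 M) above the reactant at its lowest located minimum at ωB97M-V/def2-TZVP//B3LYP-D3(BJ)/def2-SVP in the gas phase.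

And where does the step lead? The path ends with a 23.1 kcal/mol reaction energy in electronic energy between the minima at the two ends of the path at ωB97M-V/def2-TZVP//B3LYP-D3(BJ)/def2-SVP in the gas phase. The smaller basis set gives a 12.9 kcal/mol reaction energy in electronic energy between the minima at the two ends of the path at B3LYP-D3(BJ)/def2-SVP in the gas phase. The separated products show a 27.6 kcal/mol reaction energy in electronic energy between the separate, relaxed molecules of the two sides at ωB97M-V/def2-TZVP//B3LYP-D3(BJ)/def2-SVP in the gas phase. The blind forecast of 5.0 kcal/mol for the reaction energy in electronic energy between the separate, relaxed molecules of the two sides at ωB97M-V/def2-TZVP//B3LYP-D3(BJ)/def2-SVP in the gas phase came out 22.6 kcal/mol too low.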